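The first molecule, `C[CH-:8]/[NH+:9]=[N:6]\O`, has a methyl group on C8, and C8 carries the formal negative charge. Its neighbour N9 carries the formal positive charge and is double-bonded to N6, and N6 bears a hydroxyl group. The second molecule, `C[CH3:5]`, is ethane and has no formal charge: C5 holds a methyl group and three hydrogens, one of them H5.

Which bonds must change on the way to `C[CH2:5][CH:8](C)[NH:9][NH:6]O`? C8-C5 forms, N6-H5 forms and C5-H5 breaks, all in the same step. H5 passes from C5 to N6, and the ethyl group ends up on C8.

The saddle point of this step and the minima on both sides were optimised at B3LYP-D3(BJ)/def2-SVP in the gas phase. Every other level in this account is a single point on those geometries. Two questions are open: how high is the barrier, and how far does its number differ from level to level?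

What does the geometry's own level give? Energies are given in electronic energy at B3LYP-D3(BJ)/def2-SVP in the gas phase, unless something else is named, and a barrier is counted from the separated molecules. The optimised structures yield a barrier of 45.9 kcal/mol in electronic energy above the separated molecules at B3LYP-D3(BJ)/def2-SVP in the gas phase.

Which number comes out when the dispersion term is left off? That single point gives a barrier of 51.8 kcal/mol in electronic energy above the separated molecules at B3LYP/def2-SVP//B3LYP-D3(BJ)/def2-SVP in the gas phase.

Two further levels remain. What does the first of them give for this saddle point? The step there has a barrier of 48.2 kcal/mol in electronic energy above the separated molecules at M06-2X/def2-TZVP//B3LYP-D3(BJ)/def2-SVP in the gas phase.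

And the second? On the same geometries the step has a barrier of 47.3 kcal/mol in electronic energy above the separated molecules at ωB97M-V/def2-TZVP//B3LYP-D3(BJ)/def2-SVP in the gas phase.

How large is each shift against the geometry's own level, taken in the same order? Beginning with the dispersion term, at B3LYP-D3(BJ)/def2-SVP, in electronic energy, the D3(BJ) dispersion term lowers the barrier, counted from the separated molecules, by 5.9 kcal/mol.

The next shift belongs to the first of the two further levels: going from B3LYP-D3(BJ)/def2-SVP to M06-2X/def2-TZVP//B3LYP-D3(BJ)/def2-SVP, in electronic energy in the gas phase, raises the barrier, counted from the separated molecules, by 2.3 kcal/mol.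

For the second of them, going from B3LYP-D3(BJ)/def2-SVP to ωB97M-V/def2-TZVP//B3LYP-D3(BJ)/def2-SVP, in electronic energy in the gas phase, raises the barrier, counted from the separated molecules, by 1.4 kcal/mol.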